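`CC(=O)[C:8]1=[CH:5][C@@H:7](c2ccccc2)[N:2]=[N:4][CH2:6]1`

As drawn, an acetyl group sits on C8 and a phenyl group on C7 of the reactant: `CC(=O)[C:8]1=[CH:5][C@@H:7](c2ccccc2)[N:2]=[N:4][CH2:6]1>>CC(=O)[C:8](/[CH:5]=[CH:7]\c1ccccc1)=[CH2:6].[N:2]#[N:4]`. The step drawn here, read from left to right, is a retro-Diels-Alder loss of dinitrogen from a 3,6-dihydropyridazine to a diene.

The reactant is one six-membered ring of four carbon atoms and two nitrogen atoms, and no atom on either side of the reaction carries a formal charge. C7 is a stereocentre and bears one hydrogen beside its phenyl group; it is bonded to C5 and to N2. N2 is double-bonded to N4, and neither nitrogen bears a hydrogen. N4 is bonded to C6, a methylene carbon, and C6 is bonded to C8. C8 is double-bonded to C5, which bears one hydrogen.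

The right-hand side holds two molecules: the open-chain diene `[CH2:6]=[C:8](/[CH:5]=[CH:7]\c1ccccc1)C(C)=O` and dinitrogen, `[N:2]#[N:4]`. The bonds C7-N2 and C6-N4 break, and the two nitrogen atoms are then bonded only to each other. N4-N2 rises to a triple bond. No bond joins two atoms that were unbonded in the reactant. C7-C5 rises to a double bond, C8-C6 rises to a double bond, and C5-C8 drops to a single bond. In the diene, C6 is a terminal methylene group. Across the C7-C5 double bond, the phenyl group and C8 stand cis as drawn, and C7 is no stereocentre there.

Each reaction energy is taken between the separate, relaxed molecules of the two sides; all energies are electronic energies in the gas phase; the geometries come from B3LYP-D3(BJ)/def2-SVP and stay the same at both levels. For this step the calculation gives a reaction energy of -31.0 kcal/mol at B3LYP-D3(BJ)/def2-SVP and of -37.6 kcal/mol at B3LYP-D3(BJ)/def2-TZVP; that is a shift of -6.6 kcal/mol. Among the 345 steps counted for this class, the same change of level shifts the reaction energy by -6.1 kcal/mol in the median, by -6.6 kcal/mol to -5.5 kcal/mol in eight of ten; this step is among those counted and lies at the lower end of that span. With a further step of this class in hand, the reaction energy at B3LYP-D3(BJ)/def2-TZVP is estimated as the one at B3LYP-D3(BJ)/def2-SVP less 6.1 kcal/mol; the margin is 0.6 kcal/mol, that span's farthest reach from its median; it is the shift's spread that the margin measures: how near either level comes to the true value is another matter. This step by the rule: -31.0 kcal/mol less 6.1 kcal/mol comes to -37.1 kcal/mol, against -37.6 kcal/mol at B3LYP-D3(BJ)/def2-TZVP, 0.5 kcal/mol away, inside the margin.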